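Which groups sit on or next to the reacting atoms? The step as drawn: `N#CC[C:4]#[N+:6][N-:2][CH:9]=[CH2:8]>>N#CC[C:4]1=[N:6][N:2]=[CH:9][CH2:8]1`. As drawn, from left to right, this step is a 1,5-electrocyclisation of an N-vinyl nitrile imine.

What does the reactant carry at those atoms? C4 bears a cyanomethyl group and is triply bonded to N6, which has a formal positive charge. N6 is joined to N2, which has a formal negative charge, and N2 holds the vinyl group through C9. C9 bears one hydrogen, and C8 is the methylene end of the vinyl group.

What is the product? It is a neutral five-membered ring of C4, N6, N2, C9 and C8, with the two nitrogens adjacent and the cyanomethyl group on C4.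

Which bonds differ between the two sides? C4-C8 is the new bond, and it closes the ring. No pair of atoms parts. C9-C8 drops to a single bond, N2-C9 rises to a double bond, and C4-N6, triple on the reactant side, is double on the product side.

The comparison is of electronic energies in the gas phase; the two levels differ in how the energy is computed, not in the structures: the geometries are those of B3LYP-D3(BJ)/def2-SVP; a reaction energy is the difference between the reactant and the product, each at its lowest located minimum. The reaction energy of this step is -40.5 kcal/mol at B3LYP-D3(BJ)/def2-SVP, -53.1 kcal/mol at ωB97M-V/def2-TZVP, a shift of -12.6 kcal/mol. In this class, with 133 steps counted, the median shift is -11.2 kcal/mol and eight of ten fall between -12.4 kcal/mol and -10.3 kcal/mol; among those counted, this step lies under that span. For a further step in this class, the reaction energy at ωB97M-V/def2-TZVP is estimated as the one at B3LYP-D3(BJ)/def2-SVP less 11.2 kcal/mol; 1.2 kcal/mol is the margin, as far as that span reaches from the median; the margin is on the shift between the two levels alone, not on how accurate either level is. Applied to this step, the rule turns -40.5 kcal/mol into -51.7 kcal/mol (less 11.2 kcal/mol); the value computed at ωB97M-V/def2-TZVP is -53.1 kcal/mol; the difference, 1.4 kcal/mol, is outside the margin.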